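The question is which bonds change in the step below and what barrier the calculation gives for it. The groups on the reacting atoms are read off the reaction as drawn, `CCC(=O)[C:6](COC/[CH:3]=[CH:9]/[CH:4]=[CH2:2])=[CH2:7]>>CCC(=O)[C@@:6]12COC[C@@H:3]1[CH:9]=[CH:4][CH2:2][CH2:7]2`. C6 bears the propanoyl group through its carbonyl carbon, so C6 sits directly next to a ketone, and C6 is double-bonded to C7, a terminal methylene carbon. C6 also bears a methylene group, which leads through an ether oxygen and a second methylene group to C3. C3 is one end of a chain of four carbons, C3, C9, C4 and C2, drawn with the double bonds C9-C3 and C2-C4 joined by the single bond C4-C9: a conjugated diene ending in the methylene carbon C2. One molecule thus holds both components of a Diels-Alder reaction, the diene and the alkene C7-C6, linked by a tether of three atoms between C3 and C6.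

The ends of the diene are C3 and C2, and the ends of the alkene are C6 and C7. Two bonds form, C2-C7 and C3-C6, and they close a six-membered carbocycle of C2, C4, C9, C3, C6 and C7. C3-C6 also closes a five-membered ring of C3, C6, the two methylene carbons and the oxygen. Inside the six-membered ring, C4-C9 rises to a double bond, while C2-C4 drops to a single bond, C9-C3 drops to a single bond and C7-C6 drops to a single bond. The product as drawn is a bicycle with a stereocentre at C3 and another at C6, and C6 now carries four carbon substituents. The transition state is cis in shape, with the ketone carbonyl s-cis to the alkene C7-C6. How high is the barrier of this step?

No structure was relaxed in a solvent: each number there rests on single points at the gas-phase geometries and is set against the gas phase; energies are electronic, at B3LYP-D3(BJ)/def2-SVP, the barrier counted from the minimum at the reactant end of the path; 0.5 kcal/mol or less counts as about the same. For this ring closure the calculation gives a barrier of 14.5 kcal/mol in the gas phase. Acetonitrile raises the barrier by 0.1 kcal/mol in the conductor-like model and raises it by 0.1 kcal/mol in SMD: both count as about the same as in the gas phase. Toluene raises the barrier by 0.1 kcal/mol in the conductor-like model and lowers it by 0.2 kcal/mol in SMD: both count as about the same as in the gas phase. Acetonitrile and toluene leave the barrier about where the other does, 0.0 kcal/mol apart, both in the conductor-like model. The ketone carbonyl and the ether linkage are drawn unchanged on both sides of the reaction. By charge is meant the IAO charge. The labelled atoms are the diene carbons C2, C4, C9 and C3 and the alkene carbons C6 and C7, and at them C2-C7 forms, C3-C6 forms, C4-C9 rises to a double bond, and C2-C4, C9-C3 and C7-C6 each drop to a single bond. The labelled atoms bear about as much charge, whatever its sign, at the transition state as at the reactant end of the path. Take 100 steps computed alike whose labelled atoms bear about as much charge, signs aside, at the transition state: acetonitrile in the conductor-like model lowers the barrier in 46 of them, leaves it about the same in 36 and raises it in 18; this step is among the 36 with about the same barrier; in SMD acetonitrile leaves this step's barrier about the same.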